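The four-membered ring of `O=[C:2]1[CH2:5]/[C:6](=C\OC(F)(F)F)[O:7]1` holds C2, C5, C6 and O7. C2 bears the carbonyl oxygen, C5 is a methylene carbon, and C6 carries an exocyclic double bond. The group that is changed stands on the far carbon of that double bond: a trifluoromethoxy group here, a benzyl group in `O=[C:2]1[CH2:5]/[C:6](=C\Cc2ccccc2)[O:7]1`. It therefore sits on the alkene carbon attached to C6, one atom away from the reacting atoms. The step as drawn is `O=[C:2]1[CH2:5]/[C:6](=C\OC(F)(F)F)[O:7]1>>O=[C:2]=[O:7].FC(F)(F)OC=[C:6]=[CH2:5]`. C5-C2 and O7-C6 break, while C5-C6 and C2-O7 each rise to a double bond, and the ring falls apart into carbon dioxide and an allene.

From the structures, the benzyl group would be expected to behave like a plain alkyl group, with its phenyl ring too remote to do much. The forecaster expected the two oxygens on the double bond of the trifluoromethoxy member to compete for the same pi system, and it reasoned that this would leave that reactant somewhat less stabilized. It thought that the pull of the three fluorines would help accommodate the negative charge building on the allene fragment. The forecaster concluded that the trifluoromethoxy member would reach its transition state with less effort. It expected the gap to stay limited because the group stands one atom removed from the breaking bonds.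

What follows is electronic energy at ωB97M-V/def2-TZVP on geometries from B3LYP-D3(BJ)/def2-SVP in the gas phase wherever nothing else is named, with each barrier counted from the reactant at its lowest located minimum. On the order of the two barriers, the blind forecast that the trifluoromethoxy member would have the lower barrier does not hold: the barrier in electronic energy above the reactant at its lowest located minimum at ωB97M-V/def2-TZVP//B3LYP-D3(BJ)/def2-SVP in the gas phase for the benzyl member, 50.8 kcal/mol, is lower than that for the trifluoromethoxy member, 56.0 kcal/mol. As for the size of the gap, the blind forecast of 2.0 kcal/mol for the gap by which the trifluoromethoxy member would lie below the other, both barriers taken in electronic energy above the reactant at its lowest located minimum at ωB97M-V/def2-TZVP//B3LYP-D3(BJ)/def2-SVP in the gas phase, came out 7.2 kcal/mol too large. Passing from the trifluoromethoxy group to the benzyl group on the same carbon, the barrier in electronic energy above the reactant at its lowest located minimum at ωB97M-V/def2-TZVP//B3LYP-D3(BJ)/def2-SVP in the gas phase of the benzyl member lies 5.2 kcal/mol below that of the trifluoromethoxy member. For comparison, the barrier in electronic energy above the reactant at its lowest located minimum at B3LYP-D3(BJ)/def2-SVP in the gas phase for the benzyl member, 47.5 kcal/mol, is lower than that for the trifluoromethoxy member, 52.3 kcal/mol.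

The transition states come next. The bond orders are of Wiberg's kind, in the IAO basis and the charges are IAO charges, at B3LYP-D3(BJ)/def2-SVP. O7-C6 starts at the carbon that bears the changed alkene, and C5-C2 is the ring bond opposite it. At the transition state of the trifluoromethoxy member, C5-C2 is less advanced than O7-C6, and O7-C6 is further along than C5-C2 at the transition state of the benzyl member. On the position along the path, the transition state is late in both members. How evenly the two breaking bonds change is a further question: the synchronicity at the transition state of the trifluoromethoxy member, 0.80, is larger than that at the transition state of the benzyl member, 0.71. In the remaining measures of the saddle point, the two members are about the same in the mean share of their change in bond order that the two breaking bonds have made, the charge on C5 and the charge on C2, all at the transition state. At the end of the step, the reaction energy in electronic energy between the separate, relaxed molecules of the two sides at ωB97M-V/def2-TZVP//B3LYP-D3(BJ)/def2-SVP in the gas phase for the trifluoromethoxy member, 0.9 kcal/mol, and that for the benzyl member, 1.3 kcal/mol, are about the same.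

The two ends of the breaking O7-C6 bond remain. The charge on O7 at the transition state of the trifluoromethoxy member, -0.47 e, is more positive than that at the transition state of the benzyl member, -0.50 e. At the other end of that bond, the charge on C6 at the transition state of the benzyl member, 0.22 e, is more positive than that at the transition state of the trifluoromethoxy member, 0.15 e. Does the charge on C6 go along with the barrier in this pair?

In this pair the lower barrier in electronic energy above the reactant at its lowest located minimum at ωB97M-V/def2-TZVP//B3LYP-D3(BJ)/def2-SVP in the gas phase goes with the more positive charge on C6 at the transition state.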